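The reaction `C/[CH:3]=[N+:7](/C)[O-:9].CC[C:8](C)=[S:1]>>CC[C@:8]1(C)[O:9][N:7](C)[C@@H:3](C)[S:1]1` has two bonds to make, C3-S1 and O9-C8. Reading the two sides against each other, C3-N7 drops to a single bond, and S1-C8 drops to a single bond. As drawn, from left to right, this step is a 1,3-dipolar cycloaddition of a nitrone to a thiocarbonyl group.

On the left, the reacting core of the nitrone is the chain C3, N7, O9. C3 carries one methyl group and one hydrogen and is doubly bonded to N7. N7 carries a methyl group and the formal positive charge, and O9, bonded to N7, carries the formal negative charge. The other molecule has a double bond between C8 and S1, and C8 carries a methyl group and an ethyl group. C3 and O9 are the two ends of the chain, and C8 and S1 are the two atoms of the double bond. C3 meets S1, and O9 meets C8.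

The drawn product has a five-membered ring. Going round it, the atoms are C8, O9, N7, C3 and S1, with C3-S1 and O9-C8 as the new links. N7 keeps its methyl group and now has no formal charge, and O9 has lost its formal charge as well. C3 and C8 both keep their substituents, and both bear a stereo mark in the drawing.

The setting, unless another is named: electronic energy, B3LYP-D3(BJ)/def2-SVP, the gas phase, with a barrier measured from the complex of the two partners. By bond order is meant the Wiberg bond order in the IAO basis, by charge the IAO charge.

What do C3-S1 and O9-C8 measure on the way toward the transition state? 24% of the way along the stretch of the path in which the bonds change, the electronic energy at B3LYP-D3(BJ)/def2-SVP in the gas phase lies 3.7 kcal/mol above the complex of the two partners; C3-S1 measures 2.83 Å (bond order 0.10), O9-C8 measures 2.34 Å (0.16).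

Where does the transition state lie? The transition state is reached at 50% of the stretch of the path in which the bonds change.

How far have C3-S1 and O9-C8 come in bond order at that point? At the transition state the two forming bonds stand, on average, at 36% of their change in bond order; under 40% counts as early and over 60% as late, so it is early; the per cent of the stretch measures something else, the place on the way. The path has a single stage. The transition state is endo, the ethyl group on C8 pointing to the side of N7.

How high is the transition state? The calculation finds a barrier that comes to 6.1 kcal/mol in electronic energy above the complex of the two partners at B3LYP-D3(BJ)/def2-SVP in the gas phase. Right beside it stands a barrier that comes to 7.7 kcal/mol in electronic energy above the complex of the two partners at ωB97M-V/def2-TZVP//B3LYP-D3(BJ)/def2-SVP in the gas phase.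

Beyond the transition state, what do C3-S1 and O9-C8 measure? 75% of the way along the stretch of the path in which the bonds change, the electronic energy at B3LYP-D3(BJ)/def2-SVP in the gas phase lies 0.9 kcal/mol above the complex of the two partners; C3-S1 measures 2.30 Å (bond order 0.60), O9-C8 measures 1.71 Å (0.69). From the point at 75% of that stretch the energy has 15.1 kcal/mol yet to fall to the minimum at the product end of the path. This step has a -14.2 kcal/mol reaction energy in electronic energy between the minima at the two ends of the path at B3LYP-D3(BJ)/def2-SVP in the gas phase.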